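In `COc1ccc([S@@:3](=O)[O:8][CH2:9][C:4](Cl)=[CH2:5])cc1>>COc1ccc([S:3](=O)([CH2:5][C:4](Cl)=[CH2:9])=[O:8])cc1`, C5-S3 forms and C9-O8 breaks.

The step drawn here, read from left to right, is a [2,3] rearrangement of an allyl sulfinate to an allyl sulfone.

What surrounds these atoms? S3 carries a second oxygen and a benzene ring bearing a methoxy group, as well as O8. O8 is joined to the methylene carbon C9, and C9 to C4, which holds the chlorine. C4 is double-bonded to the terminal methylene carbon C5. In the product, C4-C9 rises to a double bond, C5-C4 drops to a single bond and O8-S3 rises to a double bond. The reacting atoms S3, O8, C9, C4 and C5 form a ring of five atoms at the transition state.

How long are the two bonds on the way across? C9-O8 starts from C9-O8 measuring 1.42 Å at the reactant end of the path, and the new carbon-sulfur bond ends with C5-S3 measuring 1.84 Å at the product end of the path. Between those two ends, the saddle point has 2.49 Å for C5-S3 and 1.99 Å for C9-O8 at the transition state.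

How far has each bond come there? Here by bond order is meant the Wiberg bond order in the IAO basis, by charge the IAO charge, at B3LYP-D3(BJ)/def2-SVP. C5-S3 has covered 34% of the way to its product bond order at the transition state, and C9-O8 has covered 58% of the way to its product bond order.

Where, then, does this structure lie between reactant and product? On average the two forming and breaking bonds stand at 46% of their change in bond order, and this is a central transition state.

Does an intermediate interrupt the path, and which of the two bonds moves first? Along the path the bonds change in one stage, and along the path C9-O8 changes before C5-S3.

What has happened to the carbon chain by this point? The optimised saddle point has a bond order of 1.47 for C5-C4 at the transition state and a bond order of 1.38 for C4-C9.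

Does charge shift at S3 and O8 as the carbon-oxygen bond stretches? The path opens with 1.23 e on S3 at the reactant end of the path and -0.56 e on O8. The transition state carries 1.46 e on S3 at the transition state and -0.72 e on O8.

How high is the climb to this structure, and where does the step end? The setting, unless another is named: electronic energy, ωB97M-V/def2-TZVP//B3LYP-D3(BJ)/def2-SVP, the gas phase, with a barrier measured from the minimum at the reactant end of the path. The climb comes out as a 36.2 kcal/mol barrier above the minimum at the reactant end of the path, in electronic energy at ωB97M-V/def2-TZVP//B3LYP-D3(BJ)/def2-SVP in the gas phase. The step ends with a reaction energy of -12.8 kcal/mol between the minima at the two ends of the path, in electronic energy at ωB97M-V/def2-TZVP//B3LYP-D3(BJ)/def2-SVP in the gas phase.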